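`C=[C:2]([O:9]N)/[CH:6]=[C:5](/C)N`

Notes to self on the aminooxy shift. The bonds change inside a ring of four atoms at the saddle point: C2, C6, C5 and O9. Here is the whole step with its labels: `C=[C:2]([O:9]N)/[CH:6]=[C:5](/C)N>>C=[C:2]=[CH:6][C:5](C)(N)[O:9]N`.

Reading the reactant `C=[C:2]([O:9]N)/[CH:6]=[C:5](/C)N`: O9 sits on C2 and carries an amino group. C2 also holds a terminal methylene by a double bond. C6 is joined to C2 by a single bond and to C5 by a double bond. C5 bears a methyl group and an amino group.

Reading the product `C=[C:2]=[CH:6][C:5](C)(N)[O:9]N`: O9 now sits on C5, and C2 is the middle carbon of an allene. What has to happen is easy to list. C5-O9 forms. C2-O9 breaks. C5-C6 drops to a single bond. C2-C6 rises to a double bond. The oxygen walks across the three-carbon unit from one end to the other, and nothing outside these four atoms changes its partners.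

The saddle point and the minima on both sides were optimised at B3LYP-D3(BJ)/def2-SVP in the gas phase; the other levels are single points on those geometries.

Questions for these notes. How high is the barrier at the level of the optimisation? What does the same functional give once the correction term in its name is left away? What does the other functional with the other basis set give? How does the reaction energy come out in each case?

Convention before any energy: unless something else is named, an energy here is an electronic energy at B3LYP-D3(BJ)/def2-SVP in the gas phase, and a barrier is counted from the minimum at the reactant end of the path.

For the climb, the calculation gives a barrier of 57.8 kcal/mol in electronic energy above the minimum at the reactant end of the path at B3LYP-D3(BJ)/def2-SVP in the gas phase. Across the step it gives a reaction energy of 17.3 kcal/mol in electronic energy between the minima at the two ends of the path at B3LYP-D3(BJ)/def2-SVP in the gas phase.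

Next in line is the same functional by name. The calculation gives a barrier of 58.8 kcal/mol in electronic energy above the minimum at the reactant end of the path at B3LYP/def2-SVP//B3LYP-D3(BJ)/def2-SVP in the gas phase. Between the two ends it finds a reaction energy of 17.6 kcal/mol in electronic energy between the minima at the two ends of the path at B3LYP/def2-SVP//B3LYP-D3(BJ)/def2-SVP in the gas phase.

Then the other functional. The calculation gives a barrier of 57.7 kcal/mol in electronic energy above the minimum at the reactant end of the path at ωB97M-V/def2-TZVP//B3LYP-D3(BJ)/def2-SVP in the gas phase. Between the two ends it finds a reaction energy of 11.4 kcal/mol in electronic energy between the minima at the two ends of the path at ωB97M-V/def2-TZVP//B3LYP-D3(BJ)/def2-SVP in the gas phase. As for the shift of the climb, going from B3LYP-D3(BJ)/def2-SVP to ωB97M-V/def2-TZVP//B3LYP-D3(BJ)/def2-SVP, in electronic energy in the gas phase, moves the barrier, counted from the minimum at the reactant end of the path, by 0.1 kcal/mol, which counts as about the same.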